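Two molecules are drawn at the start, `C1CC1[N+:4](=[CH2:2])[O-:1]` and `N#Cc1cccc([C:8]#[CH:3])c1`. In the first, C2 is a methylene end doubly bonded to N4. N4 also carries O1 and a cyclopropyl group, and O1 bears nothing further. In the second, the triple bond joins C3, which holds a hydrogen, to C8, which holds an aryl ring with a cyano group in the meta position.

The drawn structures allow two ways of joining these ends. The path called substituted carbon at oxygen, `C1CC1[N+:4](=[CH2:2])[O-:1].N#Cc1cccc([C:8]#[CH:3])c1>>N#Cc1cccc([C:8]2=[CH:3][CH2:2][N:4](C3CC3)[O:1]2)c1`, forms C2-C3 and O1-C8. The path called substituted carbon at carbon, `C1CC1[N+:4](=[CH2:2])[O-:1].N#Cc1cccc([C:8]#[CH:3])c1>>N#Cc1cccc([C:8]2=[CH:3][O:1][N:4](C3CC3)[CH2:2]2)c1`, forms C2-C8 and O1-C3. Each product holds a five-membered ring. In each, C2-N4 drops to a single bond and C3-C8 drops to a double bond.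

From the structures alone, the forecaster reasoned that the cyano group would leave the alkyne somewhat poor in electrons. It thought that C2 would then lead the attack, mistaking that carbon for the nucleophilic end of the dipole, which in a nitrone is the oxygen. On that premise, the forecaster argued that a bond from C2 to C3 would leave developing charge on C8, where the aryl ring could take it up by conjugation. A bond from C2 to C8 would leave that charge on C3, with only a hydrogen beside it. The forecaster judged that this electronic difference should decide the contest. The forecaster expected that the substituted carbon at oxygen path would have the lower barrier, and that the gap between the two barriers could be estimated in advance.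

Unless the sentence names something else, read every energy as electronic energy at ωB97M-V/def2-TZVP on geometries from B3LYP-D3(BJ)/def2-SVP in the gas phase and every barrier as measured from the separated molecules. The blind forecast that the substituted carbon at oxygen path would have the lower barrier holds: the barrier in electronic energy above the separated molecules at ωB97M-V/def2-TZVP//B3LYP-D3(BJ)/def2-SVP in the gas phase on the substituted carbon at oxygen path, 11.9 kcal/mol, is lower than that on the substituted carbon at carbon path, 13.5 kcal/mol. As for the size of the gap, the blind forecast of 2.0 kcal/mol for the gap by which the substituted carbon at oxygen path would lie below the other, both barriers taken in electronic energy above the separated molecules at ωB97M-V/def2-TZVP//B3LYP-D3(BJ)/def2-SVP in the gas phase, came out 0.4 kcal/mol too large, which counts as a hit.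

Both transition states have the reacting atoms in a ring of five atoms, and the next question is how far each new bond has come. Charges are IAO charges and bond orders are Wiberg bond orders in the IAO basis, at B3LYP-D3(BJ)/def2-SVP. Taking the substituted carbon at oxygen path, C2-C3 has made 40% of its change in bond order at the transition state of the substituted carbon at oxygen path, while O1-C8 has made 21% of its change in bond order. At the transition state of the substituted carbon at oxygen path, O1-C8 is less advanced than C2-C3. Taking the substituted carbon at carbon path, C2-C8 has made 31% of its change in bond order at the transition state of the substituted carbon at carbon path, while O1-C3 has made 35% of its change in bond order. O1-C3 and C2-C8 are about equally far along at the transition state of the substituted carbon at carbon path. As for position along the reaction coordinate, the transition state is early in both paths.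

Comparing the two saddle points, the barrier in electronic energy above the separated molecules at ωB97M-V/def2-TZVP//B3LYP-D3(BJ)/def2-SVP in the gas phase of the substituted carbon at oxygen path lies 1.6 kcal/mol below that of the substituted carbon at carbon path. The substituted carbon at oxygen path is favoured over the substituted carbon at carbon path, of the paths computed. The geometry level has its own pair of barriers, and the barrier in electronic energy above the separated molecules at B3LYP-D3(BJ)/def2-SVP in the gas phase on the substituted carbon at oxygen path, 5.9 kcal/mol, is lower than that on the substituted carbon at carbon path, 9.2 kcal/mol. At the end of each path stand the two products, `N#Cc1cccc(C2=CCN(C3CC3)O2)c1` and `N#Cc1cccc(C2=CON(C3CC3)C2)c1`, and the reaction energy in electronic energy between the separate, relaxed molecules of the two sides at ωB97M-V/def2-TZVP//B3LYP-D3(BJ)/def2-SVP in the gas phase on the substituted carbon at carbon path, -51.5 kcal/mol, is higher than that on the substituted carbon at oxygen path, -53.0 kcal/mol.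

The charges at the two saddle points remain to be set side by side. For the methylene end, the charge on C2 at the transition state of the substituted carbon at carbon path, -0.18 e, and that at the transition state of the substituted carbon at oxygen path, -0.18 e, are about the same. For the oxygen end, the charge on O1 at the transition state of the substituted carbon at oxygen path, -0.45 e, is more negative than that at the transition state of the substituted carbon at carbon path, -0.41 e. Does the charge on O1 go along with the barrier in this pair? In this pair the lower barrier in electronic energy above the separated molecules at ωB97M-V/def2-TZVP//B3LYP-D3(BJ)/def2-SVP in the gas phase goes with the more negative charge on O1 at the transition state.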